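`FC(F)(F)[C:8]([CH:2]=[CH2:7])=[CH2:6].FC(F)[CH:3]=[O:5]`

Question: what barrier does the step below have at each level of theory, and how far does each number lie from the one at the level that gave the structures?

The ring of atoms in which the bonds change runs through C6, C8, C2, C7, O5 and C3, as the reaction drawn here shows: `FC(F)(F)[C:8]([CH:2]=[CH2:7])=[CH2:6].FC(F)[CH:3]=[O:5]>>FC(F)[C@H:3]1[CH2:6][C:8](C(F)(F)F)=[CH:2][CH2:7][O:5]1`. As drawn, from left to right, this step is a hetero-Diels-Alder reaction of a diene with a heterodienophile.

Two bonds form: C6-C3 closes the ring on one side and C7-O5 closes it on the other. C3-O5 drops to a single bond, C6-C8 and C2-C7 each drop to a single bond, and C8-C2 rises to a double bond. The trifluoromethyl group stays on C8 and the difluoromethyl group stays on C3. At the saddle point the reacting atoms form a ring of six atoms, and its shape is endo, with the difluoromethyl group as the reference group.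

The saddle point and the minima on both sides were optimised at B3LYP-D3(BJ)/def2-SVP, and every other level here is a single point on those structures. How high is the barrier at each level, and what reaction energy belongs to it? Here the level is B3LYP-D3(BJ)/def2-SVP in the gas phase, energies are told in electronic energy and a barrier is measured from the separated molecules, save where something else is named.

At the level of the optimisation, the step has a 13.0 kcal/mol barrier at B3LYP-D3(BJ)/def2-SVP in the gas phase, in electronic energy, above the separated molecules. The first single point gives a 19.6 kcal/mol barrier at B3LYP/6-31G(d)//B3LYP-D3(BJ)/def2-SVP in the gas phase, in electronic energy, above the separated molecules. Its partner on the same basis set gives a 12.2 kcal/mol barrier at B3LYP-D3(BJ)/6-31G(d)//B3LYP-D3(BJ)/def2-SVP in the gas phase, in electronic energy, above the separated molecules. With a different basis set, the calculation arrives at an 18.2 kcal/mol barrier at B3LYP-D3(BJ)/def2-TZVP//B3LYP-D3(BJ)/def2-SVP in the gas phase, in electronic energy, above the separated molecules. Another functional on the basis set of the optimisation yields an 11.3 kcal/mol barrier at PBE0-D3(BJ)/def2-SVP//B3LYP-D3(BJ)/def2-SVP in the gas phase, in electronic energy, above the separated molecules. The last single point, with its own functional and basis set, comes to a 19.7 kcal/mol barrier at ωB97X-D/6-311+G(d,p)//B3LYP-D3(BJ)/def2-SVP in the gas phase, in electronic energy, above the separated molecules.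

Now the reaction energies, in the same order of levels. The optimisation level gives a -37.3 kcal/mol reaction energy at B3LYP-D3(BJ)/def2-SVP in the gas phase, in electronic energy, between the separate, relaxed molecules of the two sides, and the first single point gives a -31.6 kcal/mol reaction energy at B3LYP/6-31G(d)//B3LYP-D3(BJ)/def2-SVP in the gas phase, in electronic energy, between the separate, relaxed molecules of the two sides. The second and third single points yield a -36.8 kcal/mol reaction energy at B3LYP-D3(BJ)/6-31G(d)//B3LYP-D3(BJ)/def2-SVP in the gas phase, in electronic energy, between the separate, relaxed molecules of the two sides and a -29.5 kcal/mol reaction energy at B3LYP-D3(BJ)/def2-TZVP//B3LYP-D3(BJ)/def2-SVP in the gas phase, in electronic energy, between the separate, relaxed molecules of the two sides. The remaining two come to a -46.4 kcal/mol reaction energy at PBE0-D3(BJ)/def2-SVP//B3LYP-D3(BJ)/def2-SVP in the gas phase, in electronic energy, between the separate, relaxed molecules of the two sides and a -36.7 kcal/mol reaction energy at ωB97X-D/6-311+G(d,p)//B3LYP-D3(BJ)/def2-SVP in the gas phase, in electronic energy, between the separate, relaxed molecules of the two sides.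

How far does each barrier lie from the one at the level of the optimisation? Taking the single points in turn, going from B3LYP-D3(BJ)/def2-SVP to B3LYP/6-31G(d)//B3LYP-D3(BJ)/def2-SVP, in electronic energy in the gas phase, raises the barrier, counted from the separated molecules, by 6.6 kcal/mol. On the same basis set, going from B3LYP-D3(BJ)/def2-SVP to B3LYP-D3(BJ)/6-31G(d)//B3LYP-D3(BJ)/def2-SVP, in electronic energy in the gas phase, moves the barrier, counted from the separated molecules, by 0.8 kcal/mol: the two values count as about the same. For the third single point, going from B3LYP-D3(BJ)/def2-SVP to B3LYP-D3(BJ)/def2-TZVP//B3LYP-D3(BJ)/def2-SVP, in electronic energy in the gas phase, raises the barrier, counted from the separated molecules, by 5.2 kcal/mol. With the other functional, going from B3LYP-D3(BJ)/def2-SVP to PBE0-D3(BJ)/def2-SVP//B3LYP-D3(BJ)/def2-SVP, in electronic energy in the gas phase, lowers the barrier, counted from the separated molecules, by 1.7 kcal/mol. Finally, going from B3LYP-D3(BJ)/def2-SVP to ωB97X-D/6-311+G(d,p)//B3LYP-D3(BJ)/def2-SVP, in electronic energy in the gas phase, raises the barrier, counted from the separated molecules, by 6.7 kcal/mol.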